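The exam question asks how high the barrier of this step is at each of three levels of theory, when all three use one set of optimised structures.

The structures as drawn come first: `[N-:5]=[N+:8]=[O:4].CC(=O)OCC[C:7]#[CH:1]>>CC(=O)OCC[c:7]1[n:5][n:8][o:4][cH:1]1`. On the alkyne, C7 carries a chain of two methylene groups that ends in the oxygen of the ester group, and C1 carries only a hydrogen. The other molecule is a chain of three atoms with no substituent: O4 stands at one end, N8 in the middle with a formal positive charge, and N5 at the other end with a formal negative charge. Two bonds form as drawn: O4-C1 joins the oxygen end to the carbon with the hydrogen, and N5-C7 joins the negatively charged nitrogen end to the carbon with the chain. C1, C7, N5, N8 and O4 make up the five-membered ring of the product, and the chain stays on C7.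

The step drawn here, read from left to right, is a 1,3-dipolar cycloaddition of nitrous oxide to an alkyne.

The saddle point and the minima on both sides were optimised at B3LYP-D3(BJ)/def2-SVP. At that saddle point the reacting atoms form a ring of five atoms. The other two levels, PBE0-D3(BJ)/def2-SVP and ωB97X-D/def2-SVP, are single points on those geometries. What does leaving the geometry's own level do to the barrier at each of these two? How high is the barrier at each of the three? What reaction energy goes with each?

What follows is electronic energy at B3LYP-D3(BJ)/def2-SVP in the gas phase, with each barrier counted from the separated molecules, wherever nothing else is named. For the first of the other two levels, in electronic energy in the gas phase, the change from B3LYP-D3(BJ)/def2-SVP to PBE0-D3(BJ)/def2-SVP//B3LYP-D3(BJ)/def2-SVP moves the barrier, counted from the separated molecules, by 0.4 kcal/mol: the two values count as about the same. For the second of them, in electronic energy in the gas phase, the change from B3LYP-D3(BJ)/def2-SVP to ωB97X-D/def2-SVP//B3LYP-D3(BJ)/def2-SVP raises the barrier, counted from the separated molecules, by 4.6 kcal/mol.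

On the barriers themselves, one set of structures, the saddle point and the minima on both sides as optimised at B3LYP-D3(BJ)/def2-SVP, gives a barrier in electronic energy above the separated molecules in the gas phase of 23.5 kcal/mol at B3LYP-D3(BJ)/def2-SVP, 23.9 kcal/mol at PBE0-D3(BJ)/def2-SVP and 28.1 kcal/mol at ωB97X-D/def2-SVP.

The reaction energy of the step remains to be stated. The calculation gives a -45.9 kcal/mol reaction energy between the separate, relaxed molecules of the two sides, in electronic energy at B3LYP-D3(BJ)/def2-SVP in the gas phase. Next comes a -51.9 kcal/mol reaction energy between the separate, relaxed molecules of the two sides, in electronic energy at PBE0-D3(BJ)/def2-SVP//B3LYP-D3(BJ)/def2-SVP in the gas phase. The third value is a -49.4 kcal/mol reaction energy between the separate, relaxed molecules of the two sides, in electronic energy at ωB97X-D/def2-SVP//B3LYP-D3(BJ)/def2-SVP in the gas phase.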